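Look at this reaction with me: `C[N:7]([C:2](c1ccc([N+](=O)[O-])cc1)=[O:8])[SiH:4](C)C>>C/[N:7]=[C:2](\c1ccc([N+](=O)[O-])cc1)[O:8][SiH:4](C)C`. On the left, N7 carries three groups: a methyl group, the silicon Si4 with its two methyl groups and its hydrogen, and the carbonyl carbon C2. C2 holds O8 as well as a benzene ring that bears a nitro group para to C2. On the right, Si4 sits on O8, and N7 keeps its methyl group. What must change? The Si4-O8 bond forms and the Si4-N7 bond breaks. N7-C2 rises to a double bond, and C2-O8 drops to a single bond. The step drawn here, read from left to right, is a 1,3-shift of a silyl group from nitrogen to oxygen.

Now, what do you answer when someone asks for the barrier of this step? How high is it, in which kind of energy, and counted from where? Let us fix the terms: energies are given in electronic energy at ωB97M-V/def2-TZVP//B3LYP-D3(BJ)/def2-SVP in the gas phase, unless something else is named, and a barrier is counted from the reactant at its lowest located minimum. With those terms, the calculation finds a 13.6 kcal/mol barrier in electronic energy above the reactant at its lowest located minimum at ωB97M-V/def2-TZVP//B3LYP-D3(BJ)/def2-SVP in the gas phase.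

Now bring in the zero-point energy. What do you get? The step then has a 13.1 kcal/mol barrier in electronic energy with zero-point energy above the reactant at its lowest located minimum at ωB97M-V/def2-TZVP//B3LYP-D3(BJ)/def2-SVP in the gas phase. The enthalpy of activation is the heat content of the transition state minus that of the reactant, with zero-point and thermal energy included. For this step, you read a 12.7 kcal/mol barrier in enthalpy above the reactant at its lowest located minimum at ωB97M-V/def2-TZVP//B3LYP-D3(BJ)/def2-SVP in the gas phase. Next comes free energy. Here the computed value is a 13.6 kcal/mol barrier in free energy (harmonic, 1 atm) above the reactant at its lowest located minimum at ωB97M-V/def2-TZVP//B3LYP-D3(BJ)/def2-SVP in the gas phase. What about the low modes? Treat them another way and you reach a 13.5 kcal/mol barrier in free energy (low modes after Grimme, 1 atm) above the reactant at its lowest located minimum at ωB97M-V/def2-TZVP//B3LYP-D3(BJ)/def2-SVP in the gas phase. And the standard state? With the harmonic treatment you have a 13.6 kcal/mol barrier in free energy (harmonic, 1 M) above the reactant at its lowest located minimum at ωB97M-V/def2-TZVP//B3LYP-D3(BJ)/def2-SVP in the gas phase. With the other treatment of the low modes you have a 13.5 kcal/mol barrier in free energy (low modes after Grimme, 1 M) above the reactant at its lowest located minimum at ωB97M-V/def2-TZVP//B3LYP-D3(BJ)/def2-SVP in the gas phase.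

From where do you count? So far you have counted from the zero named above. The minimum at the reactant end of the path is a starting point of its own, and from there you find a 13.6 kcal/mol barrier in electronic energy above the minimum at the reactant end of the path at ωB97M-V/def2-TZVP//B3LYP-D3(BJ)/def2-SVP in the gas phase.

Where does the step lead? The step shows a reaction energy in electronic energy between the minima at the two ends of the path at B3LYP-D3(BJ)/def2-SVP in the gas phase that comes to 3.2 kcal/mol. The calculation also has a reaction energy in electronic energy between the minima at the two ends of the path at ωB97M-V/def2-TZVP//B3LYP-D3(BJ)/def2-SVP in the gas phase that comes to 1.8 kcal/mol.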